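Let us start with what we can read off the board. The hydrogen member is `[CH2:9]=[CH:3][CH:2]=[CH2:7].C[N:5]=[O:1]>>C[N:5]1[CH2:9][CH:3]=[CH:2][CH2:7][O:1]1`: the chain `[CH2:9]=[CH:3][CH:2]=[CH2:7]` meets `C[N:5]=[O:1]`, C9 bonds to N5, C7 bonds to O1, and a ring of six atoms closes. C3-C2 rises to a double bond, and C9-C3, C2-C7 and N5-O1 drop to single bonds. The ethylthio member starts from `[CH2:9]=[CH:3]/[CH:2]=[CH:7]/SCC` and differs in one group: C7 carries an ethylthio group in place of a hydrogen. C7 is one of the two carbons that take on a new bond, and the group stands directly on it. In both members C9 is a methylene end.

From the structures alone, one would expect the nitrogen-oxygen double bond of the partner to behave as the electrophile. The forecaster reasoned that the parent chain would have no substituent to help it. The forecaster argued that the sulfur on C7 would donate a lone pair into the chain. That donation should make C9 more nucleophilic toward N5 and should ease the electron deficiency on C7. The forecaster judged that joining C7 to O1 would be the orientation that lets the sulfur do this. The forecaster concluded that the ethylthio member would have the lower barrier, and it guessed a figure for the gap.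

Barriers are counted from the separated molecules; unless something else is named they are given in electronic energy, in the gas phase, at ωB97M-V/def2-TZVP//B3LYP-D3(BJ)/def2-SVP. The blind forecast that the ethylthio member would have the lower barrier holds: the barrier in electronic energy above the separated molecules at ωB97M-V/def2-TZVP//B3LYP-D3(BJ)/def2-SVP in the gas phase for the ethylthio member, 11.3 kcal/mol, is lower than that for the hydrogen member, 13.8 kcal/mol. The blind forecast of 3.0 kcal/mol for the gap by which the ethylthio member would lie below the other, both barriers taken in electronic energy above the separated molecules at ωB97M-V/def2-TZVP//B3LYP-D3(BJ)/def2-SVP in the gas phase, came out 0.5 kcal/mol too large, which counts as a hit. Written as a single difference, the barrier in electronic energy above the separated molecules at ωB97M-V/def2-TZVP//B3LYP-D3(BJ)/def2-SVP in the gas phase of the ethylthio member lies 2.5 kcal/mol below that of the hydrogen member.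

Now we go to the two transition states, with one convention on the board: the charges are IAO charges and the bond orders are of Wiberg's kind, in the IAO basis, at B3LYP-D3(BJ)/def2-SVP. The group stands on C7. The bond to ask about next is C7-O1. C7-O1 at the transition state of the ethylthio member, 2.65 Å, is longer than that bond at the transition state of the hydrogen member, 2.60 Å. Then we move to the other end of the chain, to C9-N5 and its two atoms: the two members are about the same in the C9-N5 distance, the charge on C9 and the charge on N5, all at the transition state. Now we compare the two new bonds inside each member. At the transition state of the hydrogen member, C7-O1 is less advanced than C9-N5, and at the transition state of the ethylthio member, C9-N5 is further along than C7-O1. On the path as a whole, the transition state is early in both members. The step ends in the ring we drew, and the reaction energy in electronic energy between the separate, relaxed molecules of the two sides at ωB97M-V/def2-TZVP//B3LYP-D3(BJ)/def2-SVP in the gas phase for the hydrogen member, -35.2 kcal/mol, and that for the ethylthio member, -35.4 kcal/mol, are about the same.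

That leaves the two atoms of the bond nearest the group. On the carbon that carries it, the charge on C7 at the transition state of the hydrogen member, -0.27 e, is more negative than that at the transition state of the ethylthio member, -0.24 e. On the oxygen across from it, the charge on O1 at the transition state of the ethylthio member, -0.36 e, is more negative than that at the transition state of the hydrogen member, -0.32 e. How does the barrier go with the charge on O1 in this pair?

In this pair the lower barrier in electronic energy above the separated molecules at ωB97M-V/def2-TZVP//B3LYP-D3(BJ)/def2-SVP in the gas phase goes with the more negative charge on O1 at the transition state.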